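Exam question: for the step `COC(=O)C[Se:6]C.[CH2:9]1[O:2][O:5]1>>COC(=O)C[Se@@:6](C)=[O:2].[CH2:9]=[O:5]`, how high is the barrier and what does the transition state look like?

The forecaster pictured Se6 attacking O2 of the ring, with the weak O2-O5 bond giving way. Selenium should act as a soft and polarizable nucleophile, and it should reach for O2 at long range. The ester group should slightly reduce the nucleophilicity of Se6, and it should raise the barrier a little. The forecaster argued that the driving force should be large, since a strong bond from selenium to oxygen and a carbonyl would form while only a weak peroxide bond would be lost, but that tally is mistaken, as the O2-C9 bond breaks too. With so large a driving force, the forecaster judged that the transition state should lie early. The forecaster expected the O2-O5 bond to be moderately stretched at that point and the new Se6-O2 bond to be still long. The forecaster inferred a figure for the barrier from this picture, and it inferred a length for each of the two bonds.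

Now to the calculation, starting from what the drawing itself fixes. The step drawn here, read from left to right, is an oxidation of a selenide to the selenoxide by a dioxirane. Partner A is `COC(=O)C[Se:6]C`, which bears Se6, and partner B is `[CH2:9]1[O:2][O:5]1`, which bears O2, O5 and C9. Partner A carries a methyl group and a methylene group on Se6, and that methylene bears the ester group. Partner B is a three-membered ring. The Se6-O2 bond forms, and the O2-O5 and O2-C9 bonds break. The O5-C9 bond rises to a double bond. The products as drawn are `COC(=O)C[Se@@](C)=O` and `C=O`.

Energies come next. Here the level is ωB97M-V/def2-TZVP//B3LYP-D3(BJ)/def2-SVP in the gas phase, energies are told in electronic energy and a barrier is measured from the separated molecules, save where something else is named. How far apart do the two sides of the step lie? The answer is a -35.0 kcal/mol reaction energy at ωB97M-V/def2-TZVP//B3LYP-D3(BJ)/def2-SVP in the gas phase, in electronic energy, between the separate, relaxed molecules of the two sides. What stands between them is a single saddle point, with a single imaginary frequency of 172i cm-1. The climb to that saddle point amounts to an 8.3 kcal/mol barrier at ωB97M-V/def2-TZVP//B3LYP-D3(BJ)/def2-SVP in the gas phase, in electronic energy, above the separated molecules. The blind forecast of 10.0 kcal/mol for the barrier in electronic energy above the separated molecules at ωB97M-V/def2-TZVP//B3LYP-D3(BJ)/def2-SVP in the gas phase turned out 1.7 kcal/mol too high, which counts as a hit.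

Next comes the geometry at the crest, beginning with the new bond. The optimised structure has Se6-O2 at 2.31 Å at the transition state, against Se6-O2 at 1.66 Å at the product end of the path. The blind forecast of 2.35 Å for Se6-O2 at the transition state turned out 0.04 Å too long, which counts as a hit. For the peroxide link, the path opens with O2-O5 at 1.50 Å at the reactant end of the path and reaches O2-O5 at 1.81 Å at the transition state. The forecast of 1.80 Å for O2-O5 turned out 0.01 Å too short, which counts as a hit. The third bond of the question starts with O2-C9 at 1.38 Å at the reactant end of the path and stands at O2-C9 at 1.41 Å at the transition state.

How is the energy at the saddle point shared between the partners? In the computed split, the electronic distortion energy of partner B at B3LYP-D3(BJ)/def2-SVP in the gas phase, 17.6 kcal/mol, is larger than that of partner A, 1.6 kcal/mol. Against that distortion stands an electronic interaction energy of -25.0 kcal/mol between the two distorted partners at the transition state at B3LYP-D3(BJ)/def2-SVP in the gas phase.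

Which pair of frontier orbitals lies closer? The gap from the HOMO of partner A to the LUMO of partner B at B3LYP-D3(BJ)/def2-SVP, 5.2 eV, is smaller than the gap from the HOMO of partner B to the LUMO of partner A at B3LYP-D3(BJ)/def2-SVP, 7.1 eV. Before charges and bond orders enter, one convention is needed: the charges are IAO charges and the bond orders are of Wiberg's kind, in the IAO basis, at B3LYP-D3(BJ)/def2-SVP. Which way has charge moved at the saddle point? In the calculation, partner A has given up 0.38 e of charge at the transition state.

How far has each bond come on its way from one side to the other? Starting with the forming bond, Se6-O2 has covered 30% of the way to its product bond order at the transition state. For the peroxide link, O2-O5 has covered 42% of the way to its product bond order. The carbon side of O2 is the third case, where O2-C9 has covered 4% of the way to its product bond order. Put on one scale, the three forming and breaking bonds have made 25% of their change in bond order on average. The blind forecast that the transition state would be early holds: the saddle point is early.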